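Bonds to make and break, by atom label: read them off `C=[C:8](C)[CH:4]=O.C[NH:9]C>>C=[C:8](C)[N:9](C)C.O=[CH2:4]`. Sorted by what happens to the bonds, this step stands with steps that start from two molecules, from a public data set, recomputed alike, in which likewise a carbon-hydrogen bond forms, a carbon-nitrogen bond forms, a carbon-carbon bond breaks and a hydrogen-nitrogen bond breaks. The class takes in which changing bonds share an atom and leaves out all else in a structure; in size the members go up to 10 non-hydrogen atoms. H9-C4 and N9-C8 form; N9-H9 and C8-C4 break. The aldehyde is methacrolein. C4 is its carbonyl carbon: it carries the doubly bonded oxygen and one hydrogen of its own, and its third bond goes to C8. C8 is an alkene carbon, joined by a double bond to a terminal methylene and by a single bond to a methyl group, with C8-C4 as its remaining bond. The amine is dimethylamine. N9 carries two methyl groups, and H9 is the one hydrogen on it. N9 and C4 each stand in two changing bonds, and so do H9 and C8. At the saddle point the reacting atoms H9, N9, C8 and C4 form a ring of four atoms. New in the products are the N9-C8 bond, which gives an enamine with the dimethylamino group on C8 in place of the aldehyde carbon, and the H9-C4 bond, which gives formaldehyde, with C4 now bearing two hydrogens and the oxygen. The geometries come from B3LYP-D3(BJ)/def2-SVP; the barriers, electronic energies in the gas phase, count from the separated molecules. The barrier of this step: 78.4 kcal/mol at M06-2X/def2-TZVP; 78.6 kcal/mol at ωB97M-V/def2-TZVP; the move, +0.2 kcal/mol. Of its class 90 steps are computed alike: for them that move has a median of +0.6 kcal/mol, and eight of ten lie between +0.1 kcal/mol and +1.1 kcal/mol: this step lies inside that span. What carries over to a next step computed alike is the barrier at M06-2X/def2-TZVP plus the class's median, with an allowance of 0.5 kcal/mol, as an estimate of the barrier at ωB97M-V/def2-TZVP: eight of ten or more of the counted steps lay inside. Taken as it is, this step's barrier at M06-2X/def2-TZVP misses the one at ωB97M-V/def2-TZVP by 0.2 kcal/mol; the class's median added gives a sum of 79.0 kcal/mol, 0.4 kcal/mol away: within the allowance; on this step the median added makes the miss larger, not smaller. This step belongs to the 90 steps counted.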